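`C1CO[B:7]([CH2:4][CH:2]=[CH2:6])O1.C1COC([CH:9]=[O:1])O1`

The ring of atoms in which the bonds change has six members, B7, C4, C2, C6, C9 and O1, and it spans both molecules of `C1CO[B:7]([CH2:4][CH:2]=[CH2:6])O1.C1COC([CH:9]=[O:1])O1>>C1COC([C@@H:9]([CH2:6][CH:2]=[CH2:4])[O:1][B:7]2OCCO2)O1`. The boron compound is a cyclic boronic ester, with its boron in a five-membered ring of two oxygens and two carbons. On B7 stand those two ring oxygens and a three-carbon chain: C4 is a methylene group, C2 carries one hydrogen, and C6 is a terminal methylene, double-bonded to C2. The other molecule is an aldehyde attached to a five-membered ring of three carbons and two oxygens. C9 carries the double-bonded oxygen O1, one hydrogen and the ring carbon that lies between the two ring oxygens. C6-C9 forms, joining the end of the chain to the aldehyde carbon. B7-O1 forms and C4-B7 breaks, moving boron from the chain onto the aldehyde oxygen. Along the chain, C2-C4 rises to a double bond and C6-C2 drops to a single bond, while O1-C9 drops to a single bond. The product is new at two places: C9 now bears the chain through C6, and B7 now bears three oxygens and no carbon. As drawn, this reaction is an allylboration of an aldehyde; a card (a summary in numbers, counted over reactions of one class) of that class is counted over 37 such reactions that we have computed ourselves; all of them pair 2-allyl-1,3,2-dioxaborolane with an aliphatic aldehyde, or a dimethyl allylic boronate with an aliphatic aldehyde or oxazole-2-carbaldehyde; of each the card counts the path that passes through a boat-shaped saddle point. The setting: electronic energy, ωB97M-V/def2-TZVP//B3LYP-D3(BJ)/def2-SVP, the gas phase; a barrier is measured from the separated molecules. Half of the card's barriers lie under 11.7 kcal/mol, half over it; the middle eight tenths reach from 9.1 kcal/mol to 14.3 kcal/mol. As an estimate for a member left out, the median of the others has a mean absolute error of 1.8 kcal/mol; for 62% of the members it lies within two kcal/mol. Without this reaction in the count the card's median, its estimate, is 11.7 kcal/mol. 7.0 kcal/mol is the barrier from this reaction's own calculation. Against the card's middle eight tenths this barrier lies under the span's lower end. 4.7 kcal/mol too high: so the estimate came out, a miss larger than the card's mean error of 1.8 kcal/mol. At the saddle point, C6-C9 measures 2.22 Å to 2.38 Å in eight of ten of the card's reactions, 2.27 Å by the card's estimate and 2.29 Å in the calculation; B7-O1 measures 1.52 Å to 1.62 Å in eight of ten of the card's reactions, 1.57 Å by the card's estimate and 1.56 Å in the calculation; C4-B7 measures 1.72 Å to 1.81 Å in eight of ten of the card's reactions, 1.77 Å by the card's estimate and 1.72 Å in the calculation.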